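The question is which bonds change in the step `CS[C:2](=[S:7])[O:8][C:4](C)(CC1CC1)[CH3:6]>>CS[C:2]([SH:7])=[O:8].C[C:4](CC1CC1)=[CH2:6]`, in what sequence, and how high the barrier is.

C2 carries a methylthio group, the doubly bonded sulfur S7 and the oxygen O8. O8 leads on to C4, a tertiary carbon that bears a methyl group, a cyclopropylmethyl group and the methyl carbon C6. H6 is one of the hydrogens on C6, and S7 lies two bonds from O8 by way of C2. Comparing the two sides, H6-S7 forms, H6-C6 breaks and C4-O8 breaks. C6-C4 rises to a double bond, O8-C2 rises to a double bond and C2-S7 drops to a single bond. The atoms S7, C2, O8, C4, C6 and H6 make up a ring of six atoms at the transition state.

The step drawn here, read from left to right, is a Chugaev elimination.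

The forecaster reasoned that the tertiary centre at C4 would let C4-O8 stretch readily and early, ahead of the transfer of H6. It reasoned that positive character building at C4 would then acidify H6 for abstraction by S7. The forecaster expected a single transition state with C4-O8 stretched and H6 only partly transferred, central overall. The forecaster pictured one continuous stage with no intermediate on the way. The forecaster judged that the tertiary centre should lower the barrier.

In what follows, unless something else is named, barriers are counted from the minimum at the reactant end of the path and given in electronic energy, in the gas phase, at B3LYP-D3(BJ)/def2-SVP. Bond orders are Wiberg bond orders in the IAO basis.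

The three bonds to watch along the path are H6-S7, H6-C6 and C4-O8. 1% into the stretch of the path in which the bonds change, the electronic energy at B3LYP-D3(BJ)/def2-SVP in the gas phase stands at 13.4 kcal/mol above the minimum at the reactant end of the path; H6-S7 is 2.29 Å long (bond order 0.05), H6-C6 is 1.10 Å long (0.90), C4-O8 is 1.57 Å long (0.77).

Do the bonds change together or one after the other? The blind forecast that C4-O8 would change before H6-S7 along the path holds: along the path C4-O8 changes before H6-S7. C4-O8 is half changed at 35% of the stretch of the path in which the bonds change. At H6, H6-S7 is half changed at 70% of that stretch, and H6-C6 is half changed at 69% of that stretch. Along the path H6-C6 and H6-S7 change together. The blind forecast that the path would run in one stage holds: along the path the bonds change in one stage.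

Where does the transition state lie? The transition state comes at 56% of the stretch of the path in which the bonds change. The blind forecast that the transition state would be central holds: early or late is judged here by the bond orders: on average the three forming and breaking bonds have come 44% of their way at the transition state (early under 40%, late over 60%), which makes it central; the place on the way, in per cent of the stretch, is a second measure.

Look again at H6-S7, H6-C6 and C4-O8. 56% into the stretch of the path in which the bonds change, the electronic energy at B3LYP-D3(BJ)/def2-SVP in the gas phase stands at 25.9 kcal/mol above the minimum at the reactant end of the path; H6-S7 is 1.91 Å long (bond order 0.25), H6-C6 is 1.20 Å long (0.66), C4-O8 is 2.23 Å long (0.20). At 56% of that stretch the path is not yet at its end: the energy there lies 19.8 kcal/mol above the minimum at the product end of the path. Computed for the step is a reaction energy of 6.1 kcal/mol at B3LYP-D3(BJ)/def2-SVP in the gas phase, in electronic energy, between the minima at the two ends of the path.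

How high is the barrier? The calculation gives a barrier of 31.6 kcal/mol at ωB97M-V/def2-TZVP//B3LYP-D3(BJ)/def2-SVP in the gas phase, in electronic energy, above the minimum at the reactant end of the path. Beside it the path itself shows a barrier of 25.9 kcal/mol at B3LYP-D3(BJ)/def2-SVP in the gas phase, in electronic energy, above the minimum at the reactant end of the path. The blind forecast of 30.0 kcal/mol for the barrier in electronic energy above the minimum at the reactant end of the path at B3LYP-D3(BJ)/def2-SVP in the gas phase was 4.1 kcal/mol too high.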